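The formyl member: `C[N:7]1[C:9](=[O:2])[C:10](=[O:1])[C:3](C=O)=[C:8]1C(F)(F)F>>C/[N:7]=[C:8](\C(F)(F)F)[C:3](C=O)=[C:10]=[O:1].[C-:9]#[O+:2]`

The acetyl(methyl)amino member: `CC(=O)N(C)[C:3]1=[C:8](C(F)(F)F)[N:7](C)[C:9](=[O:2])[C:10]1=O>>CC(=O)N(C)[C:3](/[C:8](C(F)(F)F)=[N:7]/C)=[C:10]=O.[C-:9]#[O+:2]`

Each of the two reactions drawn here, read from left to right, is a loss of carbon monoxide from a pyrrole-2,3-dione to an imidoylketene.

The formyl member and the acetyl(methyl)amino member share one core. Each reactant is a five-membered ring of one nitrogen and four carbons. Round the ring from N7, which carries a methyl group, stand the carbonyl carbon C9 with its oxygen O2, the carbonyl carbon C10, then C3, and then C8, which carries a trifluoromethyl group and closes back onto N7; C3 and C8 are joined by the ring's double bond. In both reactions two bonds break, N7-C9 and C9-C10, and none forms. C9 leaves the ring with O2 as carbon monoxide, one of the two products. The other product is an open chain. In it N7-C8 rises to a double bond, C3-C8 drops to a single bond, and C10-C3 rises to a double bond, so C10 becomes the ketene carbon and N7 the imine nitrogen, still bearing its methyl group; in the carbon monoxide, C9-O2 rises to a triple bond.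

The one group that differs stands on C3. In the formyl member it is a formyl group, joined through its carbon; in the acetyl(methyl)amino member it is a nitrogen bearing a methyl and an acetyl group, joined through that nitrogen. No drawn bond forms or breaks at C3, and C3 is bonded directly to C10, one end of the breaking C9-C10 bond. The group stays on C3 in the ketene.

One set of geometries, from B3LYP-D3(BJ)/def2-SVP, serves both levels; both members' barriers are counted from the reactant at its lowest located minimum; the barriers are told in electronic energy, in the gas phase; a gap is called only where it is larger than 1.0 kcal/mol. The formyl member comes to a barrier of 42.6 kcal/mol at B3LYP-D3(BJ)/def2-SVP, the acetyl(methyl)amino member to one of 49.8 kcal/mol, a gap of 7.2 kcal/mol with the formyl member as the lower. For the formyl member the barrier at ωB97M-V/def2-TZVP is 39.3 kcal/mol, for the acetyl(methyl)amino member it is 47.1 kcal/mol; the formyl member's is the lower by 7.8 kcal/mol. The change from B3LYP-D3(BJ)/def2-SVP to ωB97M-V/def2-TZVP moves the formyl member's barrier by -3.3 kcal/mol and the acetyl(methyl)amino member's by -2.7 kcal/mol; the acetyl(methyl)amino member's barrier less the formyl member's makes a gap of +7.2 kcal/mol before the change and of +7.8 kcal/mol after, a move of 0.6 kcal/mol. Over 202 counted pairs, made of 139 reactions of this class, the median size of a barrier's move is 2.7 kcal/mol, that of a gap's move 0.5 kcal/mol; 1.0 kcal/mol or less holds for eight of ten gaps; among the 139 pairs with a called gap at B3LYP-D3(BJ)/def2-SVP the order is the same at ωB97M-V/def2-TZVP for 118, the other way round for none and too close to call for 21; the count holds this pair too. Turning to a further pair of the class, the estimate of the gap at ωB97M-V/def2-TZVP is the gap at B3LYP-D3(BJ)/def2-SVP, to within 1.0 kcal/mol in eight cases of ten; a single barrier is another matter: its median move, 2.7 kcal/mol, is at least twice the gap's, 0.5 kcal/mol; these numbers leave aside how near either level comes to the truth. This pair's own move of the gap, 0.6 kcal/mol, lies within the 1.0 kcal/mol of eight in ten; and the order stands: the lower barrier is the formyl member's at B3LYP-D3(BJ)/def2-SVP and at ωB97M-V/def2-TZVP.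

How often such an estimate holds was counted on some computed cases of the class; for further cases it may hold less often.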